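Which bonds have to be made and which broken in `c1ccc(-c2cccc[c:1]2[N+:6]#[C-:4])cc1>>c1ccc(-c2cccc[c:1]2[C:4]#[N:6])cc1`, and what sits at the reacting atoms on each side?

C1-C4 has to be made and C1-N6 has to be broken. The step drawn here, read from left to right, is a rearrangement of an isocyanide to a nitrile.

The reactant is a biphenyl: two benzene rings, each of six carbons, joined by a single bond. One ring carries the isocyano group on C1, the ring carbon next to the carbon that bears the phenyl group. In this group C1 is bonded to N6, and N6 is joined by a triple bond to the terminal atom C4. N6 carries a formal positive charge and C4 a formal negative charge. The product is also a biphenyl, and it has a cyano group at the same ring position. Here C1 is bonded to C4, and C4 is joined by a triple bond to the terminal atom N6. Both of these atoms are drawn with zero formal charge. C1 has two ring carbons as neighbours on each side, and its third neighbour is N6 in the reactant and C4 in the product.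

By reaction energy is meant the difference between the reactant and the product, each at its lowest located minimum; electronic energies in the gas phase are used throughout; only the level of the energy changes: the geometries are those of B3LYP-D3(BJ)/def2-SVP. The reaction energy of this step is -19.4 kcal/mol at B3LYP-D3(BJ)/def2-SVP, -21.2 kcal/mol at B3LYP-D3(BJ)/def2-TZVP: the reaction energy shifts by -1.8 kcal/mol. In this class, with 192 steps counted, the median shift is -1.6 kcal/mol and eight of ten fall between -1.7 kcal/mol and -1.3 kcal/mol; among those counted, this step lies under that span. With a further step of this class in hand, take 1.6 kcal/mol off the value at B3LYP-D3(BJ)/def2-SVP, and the result estimates its reaction energy at B3LYP-D3(BJ)/def2-TZVP, with a margin of 0.3 kcal/mol (how far the span above reaches from its median); the margin is on the shift between the two levels alone, not on how accurate either level is. Applied to this step, the rule turns -19.4 kcal/mol into -21.0 kcal/mol (less 1.6 kcal/mol); at B3LYP-D3(BJ)/def2-TZVP the calculation gives -21.2 kcal/mol; the difference, 0.2 kcal/mol, is inside the margin; a step beyond the span's end nearer the median can still lie inside the margin, which is the span's longer side.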